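Start with what sits on the reacting atoms of the molecule on the left, `COC(=O)[C@:1]12[C@@H](OC(C)=O)C[C@H:3]([CH:5]=[CH:9]1)[O:4][C:7]2=O`. You will find that C1 bears a methyl ester group and has the ring carbon with the acetate group as a neighbour, while C3 bears one hydrogen and has a ring methylene as a neighbour. And what stands on the right? Two molecules, `COC(=O)[C:1]1=[CH:9][CH:5]=[CH:3]C[C@@H]1OC(C)=O` and `O=[C:7]=[O:4]`. The step drawn here, read from left to right, is a retro-Diels-Alder loss of carbon dioxide from the bicyclic adduct of a 2-pyrone and an alkene.

What exactly is the reactant? You can read it as a bicycle with C1 and C3 as its bridgeheads, joined by three bridges of two atoms each. One bridge is C9 and C5, linked by a double bond. The second is the lactone bridge, C7 and O4, where C7 also carries a carbonyl oxygen. The third holds the acetate carbon and the methylene.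

And the product side? The first molecule is a cyclohexadiene with six ring carbons: C1, C9, C5, C3, the methylene and the acetate carbon. The second is carbon dioxide, built from C7, O4 and the carbonyl oxygen of the lactone.

Which bonds are gone? Two of them: C1-C7 breaks and C3-O4 breaks. Which are new? You will find no bond between atoms that were apart on the left, so the drawing changes only in bond orders. C1-C9 rises to a double bond, and C5-C3 rises to a double bond. C9-C5 drops to a single bond, and O4-C7 rises to a double bond. The diene runs C1, C9, C5, C3, with the ester group on its end at C1.

The geometries come from B3LYP-D3(BJ)/def2-SVP and stay the same at both levels; reaction energies are differences between the separate, relaxed molecules of the two sides; the comparison is of electronic energies in the gas phase. This step's reaction energy reads -9.6 kcal/mol at M06-2X/def2-TZVP and -7.9 kcal/mol at ωB97M-V/def2-TZVP; the shift is +1.7 kcal/mol. In this class, with 384 steps counted, the same change of level shifts the reaction energy by +1.8 kcal/mol in the median, by +1.4 kcal/mol to +2.4 kcal/mol in eight of ten; among those counted, this step lies inside that span. As to a further step of the class, the reaction energy at ωB97M-V/def2-TZVP is estimated as the one at M06-2X/def2-TZVP plus 1.8 kcal/mol, with a margin of 0.6 kcal/mol (how far the span above reaches from its median); it is the shift's spread that the margin measures: how near either level comes to the true value is another matter. Worked on this step, -9.6 kcal/mol plus 1.8 kcal/mol makes -7.8 kcal/mol; the calculation at ωB97M-V/def2-TZVP has -7.9 kcal/mol, a gap of 0.1 kcal/mol, inside the margin.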